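`CC[CH:9]=[N+:4]=[N-:3].COC(=O)C[C:5]#[CH:2]`

Let us begin with what stands on the board. In the first molecule, C9 carries an ethyl group and one hydrogen and is joined to N4, and N4 is joined to the terminal nitrogen N3; the drawing puts a formal plus charge on N4 and a formal minus charge on N3. In the second molecule, C2 is the terminal alkyne carbon and carries one hydrogen, while C5 carries a methylene group, and that methylene leads on to a methyl ester group. We write the step out as drawn: `CC[CH:9]=[N+:4]=[N-:3].COC(=O)C[C:5]#[CH:2]>>CC[C@@H:9]1[N:4]=[N:3][CH:2]=[C:5]1CC(=O)OC`.

The step drawn here, read from left to right, is a 1,3-dipolar cycloaddition of a diazo compound to an alkyne.

Now we read the bonds off the drawing, taking our time over the labels. Two bonds form, C9-C5 and N3-C2, so a ring closes. Going round it, we meet C9, N4, N3, C2 and C5, and then come back to C9: a ring of five atoms. C9-N4 drops to a single bond. C5-C2 is a triple bond in the alkyne and a double bond in the ring. C9 keeps its ethyl group and its hydrogen, and the drawing gives that carbon a defined configuration. C2 keeps its hydrogen. C5 keeps the methylene group, so the ester group stands outside the ring, joined to C5 through that methylene.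

We need two conventions on the board for what comes next. For the numbers that follow, energies are given in electronic energy at B3LYP-D3(BJ)/def2-SVP in the gas phase and a barrier is counted from the complex of the two partners, unless something else is named. Likewise, by bond order is meant the Wiberg bond order in the IAO basis, by charge the IAO charge.

Let us now walk along the path, keeping our eyes on C9 and C5, and on N3 and C2. In the calculation, once 4% of the stretch of the path in which the bonds change lies behind, the electronic energy at B3LYP-D3(BJ)/def2-SVP in the gas phase has come to 9.5 kcal/mol above the complex of the two partners; C9-C5 measures 2.60 Å (bond order 0.07), N3-C2 measures 2.60 Å (0.07).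

Where does the transition state lie?

The transition state lies at 31% of the stretch of the path in which the bonds change.

And how high does it stand? The calculation gives a barrier of 16.1 kcal/mol at B3LYP-D3(BJ)/def2-SVP in the gas phase, in electronic energy, above the complex of the two partners, and beside it stands a barrier of 18.3 kcal/mol at ωB97M-V/def2-TZVP//B3LYP-D3(BJ)/def2-SVP in the gas phase, in electronic energy, above the complex of the two partners.

By the measure of bond order, how far have the two forming bonds come at the transition state?

The two forming bonds have made 26% of their change in bond order at the transition state, on average: by that measure (under 40% early, over 60% late) it is early; where it lies on the way, in per cent of the stretch, is another measure.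

The path has a single stage.

We turn once again to C9 and C5, and to N3 and C2, now on the far side of the saddle point. Along the same path, once 75% of the stretch of the path in which the bonds change lies behind, the electronic energy at B3LYP-D3(BJ)/def2-SVP in the gas phase has come to 18.2 kcal/mol below the complex of the two partners; C9-C5 measures 1.71 Å (bond order 0.88), N3-C2 measures 1.88 Å (0.78).

At 75% of that stretch the path is not yet at its end: the energy there lies 34.4 kcal/mol above the minimum at the product end of the path.

For the step as a whole, the calculation finds a -52.6 kcal/mol reaction energy at B3LYP-D3(BJ)/def2-SVP in the gas phase, in electronic energy, between the minima at the two ends of the path.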